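Start with what hangs on the reacting atoms, as drawn: `CC(=O)[C:5]#[N+:4][O-:1].CC[C:6]#[C:2]C(=O)OC>>CC[c:6]1[o:1][n:4][c:5](C(C)=O)[c:2]1C(=O)OC`. The left partner, `CC(=O)[C:5]#[N+:4][O-:1]`, is a nitrile oxide. Its carbon C5 carries an acetyl group, so a ketone carbonyl stands right next to the reacting chain C5, N4, O1. C5 is triply bonded to N4, N4 bears a formal plus charge, and O1, at the other end of the chain, bears a formal minus charge. The right partner, `CC[C:6]#[C:2]C(=O)OC`, is an alkyne with two different ends. C6 carries an ethyl group, and C2 carries the methyl ester group, whose carbonyl carbon is bonded straight to C2. No reacting atom in either partner bears a hydrogen.

Three atoms of the nitrile oxide and two of the alkyne are in play. Two bonds form: C5-C2 and O1-C6. The way the labels pair up, the carbon with the acetyl group joins the carbon with the ester, and the oxygen joins the carbon with the ethyl group. With the product written in localised bonds, the triple bond C5-N4 drops to a double bond, and the triple bond C2-C6 drops to a double bond. The product, `CC[c:6]1[o:1][n:4][c:5](C(C)=O)[c:2]1C(=O)OC`, is an isoxazole, a five-membered ring running O1, N4, C5, C2, C6 and back to O1. The acetyl group stands on C5, the ester on C2 and the ethyl group on C6, while N4 and O1 carry no substituent. At the transition state the reacting atoms form a ring of five atoms. How high is the barrier of this step?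

No structure was relaxed in a solvent: each number there rests on single points at the gas-phase geometries and is set against the gas phase; energies are electronic, at B3LYP-D3(BJ)/def2-SVP, the barrier counted from the complex of the two partners; 0.5 kcal/mol or less counts as about the same. The calculation gives this step a barrier of 15.8 kcal/mol in the gas phase. The conductor-like model leaves the barrier unchanged to the tenth of a kcal/mol in acetonitrile and leaves it unchanged to the tenth of a kcal/mol in toluene: both count as about the same as in the gas phase. SMD raises the barrier by 0.3 kcal/mol in acetonitrile and raises it by 0.4 kcal/mol in toluene: both count as about the same as in the gas phase. For each solvent the two continuum models, the conductor-like one and SMD, give barriers within 0.5 kcal/mol of each other. The charges are IAO charges. The labelled atoms are O1, N4 and C5 of the nitrile oxide and C2 and C6 of the alkyne, and the bonds that change at them are C5-C2 and O1-C6, which form, and N4-O1, C5-N4 and C2-C6, which are present in the partners and change in order. Signs aside, the labelled atoms bear 0.17 e less charge at the transition state than at the reactant end of the path. Of every 100 steps computed alike whose labelled atoms bear over 0.10 e less charge, signs aside, at the transition state, acetonitrile in the conductor-like model lowers the barrier in 31, leaves it about the same in 37 and raises it in 32: this step is one of the 37 with about the same barrier; in SMD acetonitrile leaves this step's barrier about the same.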